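Read the groups on the reacting atoms off the drawing: `COC(=O)C[N:5]=[C:2]=[N:1]C.C[C:10](=[O:7])[OH:3]>>COC(=O)C[NH:5]/[C:2](=[N:1]/C)[O:7][C:10](C)=[O:3]`. On the left, C2 stands between two nitrogens, is double-bonded to each of them and carries no other group. One of these nitrogens, N1, carries a methyl group. The other, N5, carries a methylene group, and that methylene is joined to the carbonyl carbon of a methyl ester, so the ester group stands one carbon away from N5. The two nitrogens therefore differ in what they carry: a methyl group on N1, a methylene with an ester behind it on N5. The second molecule is acetic acid. Its carbon C10 carries a methyl group, the doubly bonded oxygen O7 and the singly bonded oxygen O3, and O3 carries the hydrogen H3.

The step drawn here, read from left to right, is an addition of a carboxylic acid to a carbodiimide over a ring of six, giving the O-acylisourea.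

Three bonds are drawn as forming or breaking. O3-H3 breaks, and N5-H3 forms, so the hydrogen of the acid ends up on the nitrogen with the methylene group. C2-O7 forms, so the new carbon-oxygen bond joins the central carbon of the carbodiimide to O7, the oxygen that was drawn double in the acid and held no hydrogen. Three further changes can be read from the two sides of the drawing. N5-C2 drops to a single bond. O7-C10 drops to a single bond. C10-O3 rises to a double bond. The two oxygens of the acid thus trade places: O3, which held the hydrogen, is the carbonyl oxygen of the acetyl group on the right, and O7 is the bridge between C2 and C10. N1-C2 is drawn as a double bond on both sides, and N1 still carries its methyl group. On the right, C2 carries three atoms: N1, N5 and O7. N5 carries the former H3, C2 and the methylene group. The methyl ester at the far end of that methylene is drawn alike on both sides, and so is the methyl group on C10.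

How far a bond has come means the share that it has made of its change in Wiberg bond order between the path's two ends; energies are electronic, at B3LYP-D3(BJ)/def2-SVP, in the gas phase, counted from the complex of the two partners. The step has a barrier of 16.1 kcal/mol and a reaction energy of -7.0 kcal/mol. The saddle point has N5-H3 at 1.18 Å (bond order 0.54), C2-O7 at 2.06 Å (bond order 0.25) and O3-H3 at 1.32 Å (bond order 0.33). There the three forming and breaking bonds have come 47% of their way on the mean; in its class, 47 steps computed alike, the median is 48% and eight of ten lie between 43% and 51%: this step lies inside that span. Halved at the median of their reaction energies, -5.9 kcal/mol, these steps show a median of 47% at the saddle points of the more downhill half and of 50% in the other half: in this class the bonds have come less far at the saddle points of the more downhill steps; this step is of the more downhill half. Over 167 classes computed alike the classes' saddle points lie at a median of 26% in the most downhill third of the classes, by their median reaction energies (-107.9 kcal/mol to -35.0 kcal/mol), of 39% in the middle third and of 51% in the third at the uphill end (-7.8 kcal/mol to +38.4 kcal/mol); this step's class, at -5.9 kcal/mol, stands in the last third; for related steps textbooks know this direction, the more downhill the earlier the saddle point, as the Hammond postulate. A next step of this step's class has 5 points to allow for around the class's median: eight of ten or more of its steps keep within that; less far the more downhill that next step is.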